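In the reaction `COC(=O)[C@H]1[C@H](C(C)C)[C@@H:2]2[N:7]=[N:6][C@H:8]1[CH:9]=[N:3]2>>COC(=O)[C@H]1[C@H](C(C)C)[CH:2]=[N:3][CH:9]=[CH:8]1.[N:6]#[N:7]`, the two bridgehead carbons C2 and C8 each bear one hydrogen; the ring carbon bonded to C8 carries the methyl ester group, and the ring carbon bonded to C2 carries the isopropyl group. As drawn, from left to right, this step is a retro-Diels-Alder loss of dinitrogen from the bicyclic adduct of an azine and an alkene. The reactant `COC(=O)[C@H]1[C@H](C(C)C)[C@H:2]2[N:3]=[CH:9][C@@H:8]1[N:6]=[N:7]2` has three two-atom bridges between C2 and C8, and any two of them with the bridgeheads make a six-membered ring. One bridge is the pair N7 and N6, joined by a double bond, with N7 on C2 and N6 on C8. Another is the pair N3 and C9, also joined by a double bond, with N3 on C2 and C9 on C8. The remaining bridge is the pair of saturated ring carbons that hold the isopropyl and ester groups. Two bonds break in the step: C8-N6 and N7-C2. N6-N7 rises to a triple bond, and that pair of atoms leaves as dinitrogen, `N#N`. In the product `COC(=O)[C@@H]1[CH:8]=[CH:9][N:3]=[CH:2][C@H]1C(C)C`, a single six-membered ring with N3 as its one nitrogen, C8-C9 rises to a double bond, C2-N3 rises to a double bond, and N3-C9 drops to a single bond. C2 now bears a hydrogen, the isopropyl-bearing ring carbon and N3; C8 bears a hydrogen, the ester-bearing ring carbon and C9. Gas phase, electronic energies, barriers from the reactant at its lowest located minimum; the geometries come from B3LYP-D3(BJ)/def2-SVP. At B3LYP-D3(BJ)/def2-SVP this step's barrier is 7.7 kcal/mol, at B3LYP-D3(BJ)/def2-TZVP 5.8 kcal/mol: a move by -1.9 kcal/mol. The 376 steps of its class computed alike show -1.3 kcal/mol in the median for that change, eight of ten between -1.5 kcal/mol and -1.1 kcal/mol: this step lies under the lower end of that span. Take the barrier at B3LYP-D3(BJ)/def2-SVP of a next step computed alike and add the median of its class; the barrier at B3LYP-D3(BJ)/def2-TZVP should lie within 0.2 kcal/mol of that: the sum lay that near in eight of ten or more of the steps counted. This step's own barriers, 7.7 kcal/mol at B3LYP-D3(BJ)/def2-SVP and 5.8 kcal/mol at B3LYP-D3(BJ)/def2-TZVP, differ by 1.9 kcal/mol; with the median added the sum reads 6.4 kcal/mol and misses by 0.6 kcal/mol: outside the allowance. This step belongs to the 376 steps counted.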